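`CC(=O)[CH:5]=[N+:2]=[N-:4].FC(F)[C:9]#[CH:8]`

C5-C8 and N4-C9 are the two bonds to make, and none has to be broken outright, in `CC(=O)[CH:5]=[N+:2]=[N-:4].FC(F)[C:9]#[CH:8]>>CC(=O)[C@H:5]1[N:2]=[N:4][C:9](C(F)F)=[CH:8]1`. The step drawn here, read from left to right, is a 1,3-dipolar cycloaddition of a diazo compound to an alkyne.

The diazo compound on the left is built on the chain C5, N2, N4. N2 carries the formal plus charge and N4 the formal minus charge, while C5 carries one hydrogen and an acetyl group, whose carbonyl carbon is bonded directly to C5. The alkyne partner has its triple bond between C8 and C9, with one hydrogen on the terminal carbon C8 and a difluoromethyl group on C9. On the right stands a single neutral molecule, a five-membered ring of C5, N2, N4, C9 and C8. The carbon with the difluoromethyl group, C9, is the ring neighbour of N4, and the carbon with the hydrogen, C8, is the ring neighbour of C5. C5-N2 drops to a single bond. C8-C9 stands as a double bond in the ring, and N2 and N4, free of formal charge, are joined by a double bond. C5 has four different neighbours in the product, namely its hydrogen, the acetyl group, N2 and C8, and the product is drawn as one of its two mirror forms.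

All energies are electronic energies in the gas phase; a reaction energy is the difference between the separate, relaxed molecules of the two sides; one set of geometries, optimised at B3LYP-D3(BJ)/def2-SVP, serves both levels. This step's reaction energy reads -47.2 kcal/mol at M06-2X/def2-TZVP and -52.1 kcal/mol at ωB97M-V/def2-TZVP; the shift is -4.9 kcal/mol. Within the class, over 479 counted steps, the shift has its median at -5.3 kcal/mol; -6.2 kcal/mol to -4.4 kcal/mol holds eight of ten; this step, one of those counted, lies inside that span. As to a further step of the class, its reaction energy at M06-2X/def2-TZVP less 5.3 kcal/mol stands for the one at ωB97M-V/def2-TZVP, with a margin of 0.9 kcal/mol (how far that span reaches from its median); such a margin covers the move from one level to the other and says nothing of the error left at the second. This step by the rule: -47.2 kcal/mol less 5.3 kcal/mol comes to -52.5 kcal/mol; the value computed at ωB97M-V/def2-TZVP is -52.1 kcal/mol; the two values lie 0.4 kcal/mol apart, inside the margin.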